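A: Start with the drawn reactant, `C=[C:9](C)[N:4](N)[C:6](=O)[O:8]C`. N4 carries three groups: an amino group, the vinyl carbon C9 and the carbonyl carbon C6.

B: And the neighbours of those two carbons?

A: C9 carries a methyl group and a methylene end joined to it by a double bond. C6 carries the carbonyl oxygen and O8, and O8 carries a methyl group.

B: What does the step make of that?

A: The step as drawn is `C=[C:9](C)[N:4](N)[C:6](=O)[O:8]C>>C=[C:9](C)[O:8]C.N[N:4]=[C:6]=O`. One fragment keeps C9 with its methyl group and methylene end, now bonded to O8 and its methyl group. The other keeps the amino group on N4, with N4 doubly bonded to C6 and C6 doubly bonded to the carbonyl oxygen.

B: Which bonds does that touch?

A: C9-O8 forms. N4-C9 breaks and C6-O8 breaks. N4-C6 rises to a double bond. The atoms C9, N4, C6 and O8 are the reacting atoms, and at the transition state they form a ring of four atoms.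

B: What would one expect from the structures alone, with no calculation at hand?

A: The forecaster reasoned that a shift across four centres should be costly because the forming and breaking bonds could not be aligned well at the same time. It argued that the strong carbon-oxygen bond at the carbonyl carbon should add to that cost. It thought that delocalization in the developing isocyanate should lower the cost. It expected O8 to be a good internal nucleophile and C9 to accept it readily, a mistaken premise, since a carbamate's alkoxy oxygen is a poor nucleophile and an electron-rich vinyl carbon is a poor electrophile.

B: And the sequence of events?

A: The forecaster reasoned that the lone pair on N4 would push into C6 as soon as C6-O8 stretched, so C6-O8 should loosen first. It expected O8 to swing toward C9 next, and it expected N4-C9 to give way last.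

B: What shape of path would go with that?

A: The forecaster pictured a central transition state. It expected two stages: a loosening of C6-O8 up to the saddle point, then C9-O8 forming and N4-C9 breaking behind it.

B: Then to the calculation. On what footing do its energies stand?

A: Two conventions come in here. What follows is electronic energy at B3LYP-D3(BJ)/def2-SVP in the gas phase wherever nothing else is named, with each barrier counted from the minimum at the reactant end of the path. Charges are IAO charges and bond orders are Wiberg bond orders in the IAO basis.

B: Where on the path does the transition state lie?

A: The transition state comes at 52% of the stretch of the path in which the bonds change. The blind forecast that the transition state would be central holds: judged by how far the bond changes have come, the transition state is central.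

B: What is there to look at in the molecule at that point?

A: The ring of reacting atoms, bond by bond: at 52% of the stretch of the path in which the bonds change the electronic energy at B3LYP-D3(BJ)/def2-SVP in the gas phase is 78.5 kcal/mol above the minimum at the reactant end of the path, with C9-O8 at 1.69 Å (bond order 0.56), N4-C9 at 1.98 Å (0.38), C6-O8 at 1.51 Å (0.71).

B: How high is that top?

A: The climb comes out as a 78.5 kcal/mol barrier in electronic energy above the minimum at the reactant end of the path at B3LYP-D3(BJ)/def2-SVP in the gas phase. Right beside it stands a 79.3 kcal/mol barrier in electronic energy above the minimum at the reactant end of the path at ωB97M-V/def2-TZVP//B3LYP-D3(BJ)/def2-SVP in the gas phase. Concerning the height, the blind forecast of 41.0 kcal/mol for the barrier in electronic energy above the minimum at the reactant end of the path at B3LYP-D3(BJ)/def2-SVP in the gas phase came out 37.5 kcal/mol too low.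

B: Do the bonds change together or one after the other?

A: Take the three bonds in turn. C9-O8 reaches half of its change at 51% of the stretch of the path in which the bonds change, N4-C9 reaches half of its change at 47% of that stretch, and C6-O8 reaches half of its change at 64% of that stretch. At the transition state, N4-C9 is further along than C6-O8.

B: Does that settle the sequence of C6-O8 and N4-C9?

A: The blind forecast that C6-O8 would change before N4-C9 along the path has the numbers leaning against it: they put N4-C9 ahead, though not by enough on every measure for a firm call.

B: And the profile as a whole?

A: The forecast that the path would run in two stages does not hold: the path runs in one stage.

B: What comes next along the path?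

A: The same three bonds, at a point past the saddle: at 99% of the stretch of the path in which the bonds change the electronic energy at B3LYP-D3(BJ)/def2-SVP in the gas phase is 45.3 kcal/mol above the minimum at the reactant end of the path, with C9-O8 at 1.37 Å (bond order 1.01), N4-C9 at 2.61 Å (0.01), C6-O8 at 2.19 Å (0.09). At 99% of that stretch the path is not yet at its end: the energy there lies 19.7 kcal/mol above the minimum at the product end of the path. The step comes out with a reaction energy of 25.6 kcal/mol in electronic energy between the minima at the two ends of the path at B3LYP-D3(BJ)/def2-SVP in the gas phase.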